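`C/[CH:1]=[CH:4]\C[C:9](C)(N)[NH2:8]`

Student: How high is the barrier when an amino group shifts from C9 to C1 while a three-membered ring closes, and how close does a forecast made from the drawings alone come?

Let us begin with what the forecaster could see, and what not. It had the two drawn structures, the list of the bonds that change, and the level and medium that were asked for. It had no geometry, no energy and no bond order from any calculation.

The structures themselves are quickly read. The reactant is `C/[CH:1]=[CH:4]\C[C:9](C)(N)[NH2:8]`. In it C9 bears a methyl group and two amino groups, one of which is N8, and a methylene group links C9 to the double bond between C4 and C1. The product is `C[CH:1]([CH:4]1C[C:9]1(C)N)[NH2:8]`. Between these two pictures C9-N8 breaks, C9-C4 forms and makes a three-membered ring with the methylene carbon, and N8-C1 forms. The reacting atoms C9, N8, C1 and C4 make up a ring of four atoms at the saddle point.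

Now the reasoning of the forecast. The forecaster reasoned that the second amino group on C9 could feed its lone pair toward C9 as N8 departs, and that this should ease the cleavage. The forecaster argued that a neutral amine would nonetheless be a poor leaving group in the gas phase. It also thought that closing a small ring while handing over the nitrogen would demand an awkward geometry, so a high barrier was expected. For the geometry, the forecaster pictured C9-N8 as stretched beyond a normal single bond but still interacting. It reasoned that carbon-carbon bonding would develop later than the departure of nitrogen, so C9-C4 should be the somewhat longer of the two distances. The forecaster judged that breaking and making would be about equally advanced and that the product would lie close to the reactant in energy, so it expected a central transition state.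

Next to this we set the calculation, geometry first. The saddle point has C9-C4 at 2.52 Å and N8-C1 at 1.54 Å and C9-N8 at 2.24 Å at the transition state. A note on terms before we ask how far each bond has changed: bond orders are Wiberg bond orders in the IAO basis and charges are IAO charges, at B3LYP-D3(BJ)/def2-SVP on the data set's geometries. On the new carbon-nitrogen bond, N8-C1 has made 87% of its change in bond order at the transition state. On the old one, C9-N8 has made 72% of its change in bond order. On the ring-closing bond, C9-C4 has made 13% of its change in bond order. Breaking and making are thus less evenly advanced than the forecaster expected, with C9-C4 far behind. The calculation also gives a charge of 0.27 e on C9 and a charge of -0.54 e on C4. Over the whole set, on average the three forming and breaking bonds stand at 57% of their change in bond order.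

For the energies one convention is needed: barriers are counted from the reactant as the data set optimised it on its own; unless something else is named they are given in electronic energy, in the gas phase, at B3LYP-D3/TZVP. The saddle point and the energies, at B3LYP-D3/TZVP, come from the RGD1 data set, which assigned the saddle point to this reaction with a trained classifier and reports no path followed from it at a DFT level; ours, on the data set's geometries, are the bond orders and charges, at B3LYP-D3(BJ)/def2-SVP. The calculation gives a barrier in electronic energy at B3LYP-D3/TZVP in the gas phase (above the reactant as the data set optimised it on its own) that comes to 69.4 kcal/mol. Between the two sides it gives a reaction energy of 11.1 kcal/mol in electronic energy at B3LYP-D3/TZVP in the gas phase (between the molecules of the two sides, each as the data set optimised it on its own). At this level the calculation puts the product higher, relative to the reactant, than was forecast. For the back reaction it gives a reverse barrier of 58.3 kcal/mol in electronic energy at B3LYP-D3/TZVP in the gas phase (above the product as the data set optimised it on its own).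

Now the verdicts, item by item. On the barrier: the blind forecast of 52.0 kcal/mol for the barrier in electronic energy at B3LYP-D3/TZVP in the gas phase (above the reactant as the data set optimised it on its own) was 17.4 kcal/mol too low. On the ring-closing distance: the blind forecast of 2.15 Å for C9-C4 at the transition state was 0.37 Å too short. On the breaking bond: the forecast of 2.05 Å for C9-N8 was 0.19 Å too short. On the position of the saddle point: the blind forecast that the transition state would be central holds: this is a central transition state.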